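`N#Cc1cccc([C:5]2=[CH:4][CH2:8][CH2:2]2)c1>>N#Cc1cccc([C:5]([CH:4]=[CH2:8])=[CH2:2])c1`

`COc1ccccc1[C:5]1=[CH:4][CH2:8][CH2:2]1>>COc1ccccc1[C:5]([CH:4]=[CH2:8])=[CH2:2]`

The two reactions shown share their class: either one, taken from left to right as drawn, is an electrocyclic ring opening of a cyclobutene.

Notes to self: the 3-cyanophenyl member and the 2-methoxyphenyl member share their four labelled carbons, C2, C4, C5 and C8, and every bond change among them, so I write those once. On the left-hand side of each stands a four-membered carbon ring with one double bond. The ring runs C5, C4, C8, C2 and back to C5, and the double bond lies between C5 and C4. On the right-hand side of each stands an open chain of those carbons, in the order C2, C5, C4, C8. Going from left to right, C8-C2 breaks. C4-C5 drops to a single bond. C8-C4 rises to a double bond, and C5-C2 rises to a double bond. The one group that is changed is the aryl group, which sits directly on C5 on both sides, and C5 is an atom whose bonds change. In the 3-cyanophenyl member, the cyano group sits on the aryl ring two ring bonds from the carbon attached to C5. In the 2-methoxyphenyl member, the methoxy group sits on the aryl ring one ring bond from that carbon.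

A reaction energy is, for both members, the difference between the reactant and the product, each at its lowest located minimum, left-hand side subtracted from right-hand side; the level B3LYP-D3(BJ)/def2-SVP and the gas phase are common to the four reaction energies; the same structures, optimised at B3LYP-D3(BJ)/def2-SVP, are used for both kinds of energy, and the harmonic frequencies come from that level; which member has the lower, that is the more negative, reaction energy is said only for differences above 1.0 kcal/mol; the conditions behind a free energy are an ideal gas at 1 atm for each molecule, and 298.15 K.

The reaction energies in electronic energy are -5.9 kcal/mol (the 3-cyanophenyl member) and -4.5 kcal/mol (the 2-methoxyphenyl member), so that the 3-cyanophenyl member lies 1.4 kcal/mol lower.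

Taken in free energy, the reaction energy is -6.9 kcal/mol in the 3-cyanophenyl member's case and -6.2 kcal/mol in the 2-methoxyphenyl member's: a difference of 0.7 kcal/mol, too close to call.

The 2-methoxyphenyl member's reaction energy less the 3-cyanophenyl member's equals the energy of an exchange on paper, in which the 2-methoxyphenyl member's reaction runs forwards and the 3-cyanophenyl member's backwards.

As the kind of energy changes, the 3-cyanophenyl member's reaction energy shifts by -1.0 kcal/mol, the 2-methoxyphenyl member's by -1.7 kcal/mol; the difference between the two changes by 0.7 kcal/mol, from +1.4 kcal/mol to +0.7 kcal/mol.

In this class, where 177 pairs of 120 reactions are counted, this change of the kind of energy shifts a reaction energy by 1.2 kcal/mol and the difference within a pair by 0.4 kcal/mol, median sizes; in eight pairs out of ten the difference changes by at most 0.7 kcal/mol; a lower member can be named in electronic energy in 114 pairs: in free energy the same member is lower in 108, the other in none, and the call is too close in 6; this pair was itself counted for the class.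

If a pair is a new one of this class, no correction is applied: the difference in electronic energy is taken over in free energy, and eight times out of ten that misses by 0.7 kcal/mol or less; of the 114 ranked pairs the ranking survives in 108; a difference changes by 0.4 kcal/mol in the median, a reaction energy on its own shifts by 1.2 kcal/mol: at least twice as much; what is measured is the change of the kind of energy, not the error of the harmonic treatment.

In this pair the difference changes by 0.7 kcal/mol, within the rule's 0.7 kcal/mol; in electronic energy the lower reaction energy belongs to the 3-cyanophenyl member; in free energy the call is too close.

How often such an estimate holds was counted on some computed cases of the class; for further cases it may hold less often.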